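Look first at the lactone as drawn, `O=[C:6]1[O:9][C@@H:5]2[CH:10]=[CH:11][C@@:3]1(F)[CH:4]=[C:8]2c1ccco1`. C3 carries the fluorine and is bonded to the carbonyl carbon C6. C5 carries the ring oxygen O9, and O9 is bonded to C6. C8 is the position that varies. It is bonded to C5 and, through a double bond, to C4. In this molecule C8 carries a 2-furyl group; in the hydrogen member, `O=[C:6]1[O:9][C@@H:5]2[CH:10]=[CH:11][C@@:3]1(F)[CH:4]=[CH:8]2`, it carries hydrogen. The group sits next to a reacting atom, C5, and on neither end of a breaking bond.

What has to happen to this skeleton? The reaction as drawn for the 2-furyl member is `O=[C:6]1[O:9][C@@H:5]2[CH:10]=[CH:11][C@@:3]1(F)[CH:4]=[C:8]2c1ccco1>>O=[C:6]=[O:9].F[c:3]1[cH:11][cH:10][cH:5][c:8](-c2ccco2)[cH:4]1`. C3-C6 breaks, C5-O9 breaks, and carbon dioxide leaves. The six-membered carbon ring that stays behind is a fluorinated benzene ring in both members.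

What should the 2-furyl group do to the barrier? The forecaster reasoned that the furyl ring would conjugate with the alkene it sits on. It expected the new benzene ring to form a larger conjugated system with the furyl ring at the transition state. It reasoned too, mistakenly, that any positive character at C5 would spread through C8 and C4 onto the furyl ring; such a charge can reach C4 but not the furyl ring, which sits on C8, the middle carbon of the allyl unit. In the forecaster's view, hydrogen would offer neither effect. The forecaster expected the 2-furyl member to have the lower barrier. The forecaster reasoned that the reactant would already enjoy part of the conjugation, and that the gap should stay limited.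

Barriers are counted from the reactant at its lowest located minimum; unless something else is named they are given in electronic energy, in the gas phase, at ωB97M-V/def2-TZVP//B3LYP-D3(BJ)/def2-SVP. On the direction of the effect, the blind forecast that the 2-furyl member would have the lower barrier does not hold: the barrier in electronic energy above the reactant at its lowest located minimum at ωB97M-V/def2-TZVP//B3LYP-D3(BJ)/def2-SVP in the gas phase for the 2-furyl member, 20.0 kcal/mol, is higher than that for the hydrogen member, 18.0 kcal/mol. The blind forecast of 1.5 kcal/mol for the gap by which the 2-furyl member would lie below the other, both barriers taken in electronic energy above the reactant at its lowest located minimum at ωB97M-V/def2-TZVP//B3LYP-D3(BJ)/def2-SVP in the gas phase, came out 3.5 kcal/mol too large.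

Member against member in the calculation, the barrier in electronic energy above the reactant at its lowest located minimum at ωB97M-V/def2-TZVP//B3LYP-D3(BJ)/def2-SVP in the gas phase of the 2-furyl member lies 2.0 kcal/mol above that of the hydrogen member.

What do the two transition states show? The bond orders are of Wiberg's kind, in the IAO basis, at B3LYP-D3(BJ)/def2-SVP. The group on C8 stands next to C5, and the question for each member is what has become of C5-O9 and of C3-C6 at the saddle point. Across the pair, the two members are about the same in the C3-C6 distance, the C5-O9 distance, the mean share of their change in bond order that the two breaking bonds have made and the synchronicity, all at the transition state. Within one member the two bonds can be set against each other: C5-O9 is further along than C3-C6 at the transition state of the hydrogen member.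

How far along the path does the saddle point stand? The transition state is early in both members.

Where does the step end, with carbon dioxide gone and the benzene ring in place? The reaction energy in electronic energy between the separate, relaxed molecules of the two sides at ωB97M-V/def2-TZVP//B3LYP-D3(BJ)/def2-SVP in the gas phase for the 2-furyl member, -46.9 kcal/mol, is higher than that for the hydrogen member, -48.9 kcal/mol.

Last come the barriers from the geometry optimisation itself: the barrier in electronic energy above the reactant at its lowest located minimum at B3LYP-D3(BJ)/def2-SVP in the gas phase for the hydrogen member, 13.1 kcal/mol, is lower than that for the 2-furyl member, 15.0 kcal/mol.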